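`C[C:5](=O)[N:6](C)[C:1]1(C)C[CH:7]1C`

How does this cyclopropane become an open-chain imine, and what barrier belongs to that step?

Begin with the bonds that have to be made and broken, all of them among the labelled atoms C1, N6, C5 and C7: `C[C:5](=O)[N:6](C)[C:1]1(C)C[CH:7]1C>>C[C:5](=O)[CH:7](C)C/[C:1](C)=[N:6]\C`. A carbon-carbon bond forms, a carbon-carbon bond breaks, a carbon-nitrogen bond breaks and a carbon-nitrogen single bond becomes a double bond: this step and the other members of its class, steps that start from one molecule, taken from two public data sets and computed anew, share this pattern of bonds. Membership goes by the changing bonds and by which of them share an atom, not by what else the molecule bears; the largest member has 10 non-hydrogen atoms.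

Look at the reactant atom by atom. It is a cyclopropane, and its three ring atoms are C1, C7 and an unlabelled methylene carbon. C1 carries a methyl group and the nitrogen N6. C7 carries a methyl group and one hydrogen. N6 is an amide nitrogen with three carbon neighbours: C1, its own methyl group and the carbonyl carbon C5. C5 bears the carbonyl oxygen and a methyl group, and with them it forms an acetyl group on N6.

Now take the changes one at a time. N6-C5 breaks and C7-C5 forms, and the acetyl group passes from nitrogen to carbon. C1-C7 breaks, so the three-membered ring opens. C1-N6 rises to a double bond. At the saddle point the reacting atoms C1, N6, C5 and C7 form a ring of four atoms.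

The product is an open chain: C5 is now a ketone carbon on C7, C1 is an imine carbon with the methylene carbon between it and C7, and N6 is the imine nitrogen with its methyl group.

Electronic energies in the gas phase, barriers from the minimum at the reactant end of the path; both levels on geometries from B3LYP-D3(BJ)/def2-SVP. This step's barrier is 78.9 kcal/mol at B3LYP-D3(BJ)/def2-SVP and 80.6 kcal/mol at ωB97M-V/def2-TZVP: it moves by +1.7 kcal/mol. That move has a median of +2.0 kcal/mol in its class (162 steps computed alike) and runs from -2.4 kcal/mol to +4.5 kcal/mol in eight of ten: this step lies inside that span. The class's median move, +2.0 kcal/mol, is smaller than the allowance, so it is the allowance that counts; for a next step computed alike expect the barrier at ωB97M-V/def2-TZVP within 4.4 kcal/mol of its barrier at B3LYP-D3(BJ)/def2-SVP plus the class's median: of the steps counted, eight of ten or more bear that out. Taken as it is, this step's barrier at B3LYP-D3(BJ)/def2-SVP misses the one at ωB97M-V/def2-TZVP by 1.7 kcal/mol; the sum with the median, 80.9 kcal/mol, is 0.3 kcal/mol off, within the allowance. This step is one of the 162 steps counted.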